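`CN(C)[C@H]1CS[C@](C#N)([C:9](=[O:1])[N:6]2[CH2:3][CH2:2][N:8]([CH3:5])[CH2:7][CH2:4]2)SC1`

We begin with what sits on the ring: at N6 the carbonyl carbon C9, carrying O1, and at N8 the methyl carbon C5. N6 and C9 together form an amide link, and N8 is a tertiary amine. Beyond C9 stands a dithiane ring, whose carbon bonded to C9 also bears a nitrile, and whose far carbon bears a dimethylamino group.

`CN(C)[C@H]1CS[C@](C#N)([C:9](=[O:1])[N:6]2[CH2:3][CH2:2][N:8]([CH3:5])[CH2:7][CH2:4]2)SC1`

The atoms that move are the piperazine carbons C2, C3, C4 and C7 with the nitrogens N6 and N8. C2-C3 and C4-C7 are the bridges between the nitrogens. The step is a piperazine ring leaving its chair.

The board leaves us several questions. Where does the methyl on N8 sit at the start? What shape does the ring reach at the end? How far does its pucker change along the way? Does N6 keep its bonds in one plane, or does it pyramidalise? How does the amide link lie about N6-C9 at the top? And what does the whole trip cost?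

We take the shape first. The chair is the one in which C5 on N8 is equatorial. From the chair the ring goes over to a boat-like form. The ring's puckering amplitude moves from 0.57 Å through 0.61 Å at the top to 0.74 Å. The total of the bond angles around N6 goes from about 360° in the chair to 360° at the top and to about 360° in the boat-like form. The tilt about N6-C9, counted from flat, measures about 0° at the top.

Now we turn to the energies and set out our terms. The medium is the gas phase, the energy electronic, the zero the starting minimum; a free energy is named as such. In place of DFT stands OrbMol v2, a neural network potential whose teacher was ωB97M-V/def2-TZVPD; only one starting conformer was followed. Going up, the ring crosses a barrier of 8.9 kcal/mol in electronic energy. Adding the thermal terms, we write a barrier of 9.1 kcal/mol in free energy (298 K, Grimme's low modes). The end lies 6.4 kcal/mol above the start in electronic energy. In free energy the end lies at 6.1 kcal/mol against the start. The boat-like form then faces a barrier of 2.5 kcal/mol in electronic energy for the way back. The opposite chair lies beyond this step and was left out.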